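`C[S@:2](=[O:4])[CH2:3][CH2:8]c1cccc(Cl)c1>>C[S:2][OH:4].Clc1cccc([CH:8]=[CH2:3])c1`

`COc1ccccc1[CH2:8][CH2:3][S@@:2](C)=[O:4]>>COc1ccccc1[CH:8]=[CH2:3].C[S:2][OH:4]`

The two reactions drawn here belong to one class: read from left to right, each is a sulfoxide syn elimination.

The single change between the two structures is the aryl ring on C8: a 3-chlorophenyl group in the 3-chlorophenyl member, a 2-methoxyphenyl group in the 2-methoxyphenyl member. Each starting material is a sulfoxide with a two-carbon chain. S2 carries a methyl group, the oxygen O4 and the methylene carbon C3; C3 is joined to C8, a second methylene carbon that holds the ring and the hydrogen H8. In both reactions O4 takes H8 from C8: H8-O4 forms and H8-C8 breaks. In the same step C3-S2 breaks, S2-O4 drops to a single bond, and C8-C3 rises to a double bond. The changed group sits directly on C8, an atom that loses its bond to H8. Within the ring, the chlorine stands two positions along from the ring carbon bound to C8, and the methoxy group stands on the ring carbon right beside it. Each reaction gives two products. One is the aryl ring with a vinyl group made of C8 and C3. The other, the same small molecule from both members, has S2 bound to its methyl group and to O4, with the former H8 now on O4.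

Gaps of 1.0 kcal/mol or less are left uncalled; the two barriers have one kind of zero: the reactant at its lowest located minimum; all barriers here are electronic energies in the gas phase; one set of geometries, from B3LYP-D3(BJ)/def2-SVP, serves both levels.

The barriers at M06-2X/def2-TZVP are 31.9 kcal/mol for the 3-chlorophenyl member and 34.7 kcal/mol for the 2-methoxyphenyl member: the 3-chlorophenyl member has the lower one, by 2.8 kcal/mol.

At ωB97M-V/def2-TZVP, the 3-chlorophenyl member has a barrier of 33.8 kcal/mol and the 2-methoxyphenyl member one of 36.6 kcal/mol; the gap is 2.8 kcal/mol, and the lower barrier is the 3-chlorophenyl member's.

From M06-2X/def2-TZVP to ωB97M-V/def2-TZVP the 3-chlorophenyl member's barrier moves by +1.9 kcal/mol and the 2-methoxyphenyl member's by +1.9 kcal/mol: taken as the 2-methoxyphenyl member's barrier less the 3-chlorophenyl member's, the gap is +2.8 kcal/mol before the change and after, no move to the tenth.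

For the 72 pairs counted in this class, which 66 reactions make up, barriers move by 1.7 kcal/mol in the median, gaps by 0.1 kcal/mol, each taken without its sign; in eight of ten pairs the gap moves by 0.4 kcal/mol at most; among the 55 pairs with a called gap at M06-2X/def2-TZVP the order is the same at ωB97M-V/def2-TZVP for 55, the other way round for none and too close to call for none; the count holds this pair too.

For a further pair of this class, the gap at M06-2X/def2-TZVP carries over to ωB97M-V/def2-TZVP as it is, within 0.4 kcal/mol in eight cases of ten; a barrier by itself moves by 1.7 kcal/mol in the median, at least twice as far as a gap (0.1 kcal/mol); what is counted is how the change of level carries through a pair, not the error of either level.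

The gap of this pair moves by 0.0 kcal/mol, which lies within the 0.4 kcal/mol of eight in ten; the order of the two holds, with the 3-chlorophenyl member the lower at M06-2X/def2-TZVP as at ωB97M-V/def2-TZVP.

How often such an estimate holds was counted on some computed cases of the class; for further cases it may hold less often.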